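`C[CH:5]=O.C/[CH:6]=[CH:2]\N`

Let us write down the bonds before anything else. C5-H5 breaks, C5-C2 forms, and H5-C6 forms. C2-C6, drawn as a double bond in the amine partner, drops to a single bond. That is the whole bookkeeping of `C[CH:5]=O.C/[CH:6]=[CH:2]\N>>C[C:5](=O)[CH:2](N)[CH2:6]C`.

Now the molecules. The aldehyde `C[CH:5]=O` carries H5 on its carbonyl carbon C5. The alkene `C/[CH:6]=[CH:2]\N` has the amino group on C2 and a methyl group on C6. In the product `C[CH2:6][CH:2](N)[C:5](C)=O` the acetyl carbon C5 sits on C2, and the former H5 sits on the neighbouring C6. So the aldehyde is handed across the double bond, carbon to one end, hydrogen to the other.

We trace the reacting atoms around: C5, C2, C6, H5, and back to C5. At the saddle point these atoms form a ring of four.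

What do we want to know? How high is the barrier for this step, and how does the number depend on the level that we name with it? Before any energy goes on the board we fix our convention: unless something else is named, an energy here is an electronic energy at B3LYP-D3(BJ)/def2-SVP in the gas phase, and a barrier is counted from the separated molecules. All geometries, saddle point and minima alike, come from that level, and every other level is a single point on them.

We begin with the geometry's own level, where the calculation finds a barrier in electronic energy above the separated molecules at B3LYP-D3(BJ)/def2-SVP in the gas phase that comes to 44.7 kcal/mol. Next we take the dispersion correction away and keep everything else, and we obtain a barrier in electronic energy above the separated molecules at B3LYP/def2-SVP//B3LYP-D3(BJ)/def2-SVP in the gas phase that comes to 50.4 kcal/mol. Seen from the other side, at B3LYP-D3(BJ)/def2-SVP, in electronic energy, the D3(BJ) dispersion term lowers the barrier, counted from the separated molecules, by 5.8 kcal/mol.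

Then we change both functional and basis set. The next level on our board yields a barrier in electronic energy above the separated molecules at M06-2X/def2-TZVP//B3LYP-D3(BJ)/def2-SVP in the gas phase that comes to 46.9 kcal/mol. Set against our starting number, going from B3LYP-D3(BJ)/def2-SVP to M06-2X/def2-TZVP//B3LYP-D3(BJ)/def2-SVP, in electronic energy in the gas phase, raises the barrier, counted from the separated molecules, by 2.3 kcal/mol.

One level remains, and for it we write a barrier in electronic energy above the separated molecules at ωB97M-V/def2-TZVP//B3LYP-D3(BJ)/def2-SVP in the gas phase that comes to 46.7 kcal/mol. Against the geometry's own level, going from B3LYP-D3(BJ)/def2-SVP to ωB97M-V/def2-TZVP//B3LYP-D3(BJ)/def2-SVP, in electronic energy in the gas phase, raises the barrier, counted from the separated molecules, by 2.1 kcal/mol.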